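`Cl[C:6]#[N+:8][O-:1].C[C:7](C)=[N:9]CC#N>>C[C:7]1(C)[O:1][N:8]=[C:6](Cl)[N:9]1CC#N`

`Cl[C:6]#[N+:8][O-:1].C[C:7](C)=[N:9]C(F)(F)F>>C[C:7]1(C)[O:1][N:8]=[C:6](Cl)[N:9]1C(F)(F)F`

The pair shown is made of two reactions of a single class: from left to right as drawn, a 1,3-dipolar cycloaddition of a nitrile oxide to an imine each time.

The single change between the two structures is the group on N9: a cyanomethyl group in the cyanomethyl member, a trifluoromethyl group in the trifluoromethyl member. The left-hand side of each reaction holds two separate molecules. One, in both members, is a nitrile oxide with chlorine on C6, drawn with a triple bond C6-N8, a positive charge on N8 and a negative charge on O1. The other is an imine whose C7 carries two methyl groups and is joined to N9 by a double bond. The right-hand side holds one molecule with a ring of five atoms: O1, N8, C6, N9 and C7. Two bonds are new there, C6-N9 and O1-C7. C6-N8 is drawn double on that side, and N9-C7 drops to a single bond. The formal charges on N8 and O1 are gone. On both sides the changed group sits directly on N9, an atom whose bonds change: N9 belongs to the imine on the left and to the ring on the right. In the cyanomethyl member a methylene carbon stands between N9 and the cyano group; in the trifluoromethyl member N9 is bonded to a carbon bearing three fluorine atoms.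

Neither the kind of energy nor the level changes: each number is an electronic reaction energy at B3LYP-D3(BJ)/def2-SVP; two reaction energies within 1.0 kcal/mol of each other are too close to call; otherwise the more negative one is named as the lower; both reaction energies are defined alike: the difference between the separate, relaxed molecules of the two sides, with the left-hand side subtracted; the structures of reactants and products were optimised once, in the gas phase, and both media use them.

Taken in the gas phase, the reaction energy is -50.4 kcal/mol in the cyanomethyl member's case and -46.4 kcal/mol in the trifluoromethyl member's, so that the cyanomethyl member lies 4.0 kcal/mol lower.

In a conductor-like polarizable continuum model of toluene the cyanomethyl member shows a reaction energy of -50.4 kcal/mol, the trifluoromethyl member one of -44.8 kcal/mol; the difference comes to 5.6 kcal/mol, and the lower value belongs to the cyanomethyl member.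

The difference, the trifluoromethyl member's reaction energy less the cyanomethyl member's, is itself a reaction energy: that of a formal exchange, the trifluoromethyl member's reaction run forwards and the cyanomethyl member's run backwards.

Between the gas phase and the conductor-like model of toluene the shifts in reaction energy are 0.0 kcal/mol for the cyanomethyl member, +1.6 kcal/mol for the trifluoromethyl member; that takes the difference from +4.0 kcal/mol to +5.6 kcal/mol: a change of 1.6 kcal/mol.

From 66 reactions of this class 79 pairs were formed and counted: a pair's difference changes by a median of 0.4 kcal/mol, against 0.4 kcal/mol for a reaction energy alone, both as sizes; in eight pairs out of ten the change is 0.8 kcal/mol or less; a lower member can be named in the gas phase in 66 pairs: in the conductor-like model of toluene the same member is lower in 65, the other in none, and the call is too close in 1; this pair is part of that count.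

Looking ahead to the next pair of this class, no correction is applied: the difference in the gas phase is taken over in the conductor-like model of toluene, and eight times out of ten that misses by 0.8 kcal/mol or less; of the 66 ranked pairs the ranking survives in 65; in this class one reaction energy alone shifts no more than a difference changes: 0.4 kcal/mol against 0.4 kcal/mol in the median; the accuracy of the continuum model is not what these counts test.

For this pair the rule is off by 1.6 kcal/mol, a miss outside the 0.8 kcal/mol that covers eight pairs in ten; and the cyanomethyl member keeps the lower reaction energy from the gas phase to the conductor-like model of toluene.

How often such an estimate holds was counted on some computed cases of the class; for further cases it may hold less often.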